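Bonds to make and break in `c1ccc([C:5]#[N+:1][S-:6])cc1.c1coc([C:7]#[CH:3])c1>>c1ccc(-[c:5]2[n:1][s:6][cH:3][c:7]2-c2ccco2)cc1`: two to make, C5-C7 and S6-C3, and zero to break. The step drawn here, read from left to right, is a 1,3-dipolar cycloaddition of a nitrile sulfide to an alkyne.

The nitrile sulfide `[S-:6][N+:1]#[C:5]c1ccccc1` carries a phenyl ring on C5. C5 is triply bonded to N1, and N1 is singly bonded to the terminal atom S6. The drawing puts a formal plus on N1 and a formal minus on S6. The alkyne `[CH:3]#[C:7]c1ccco1` has a furan ring on C7, joined through the furan carbon next to the ring oxygen. C7 is triply bonded to C3, the terminal alkyne carbon, which bears one hydrogen.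

The pairing of the ends is specific: C5, the phenyl-bearing carbon, bonds to C7, the furan-bearing carbon, and S6 bonds to C3, the carbon with the hydrogen. The product `c1ccc(-[c:5]2[n:1][s:6][cH:3][c:7]2-c2ccco2)cc1` is an isothiazole, a five-membered ring that runs C5, N1, S6, C3, C7 and back to C5, and it is drawn with zero formal charges. In it, the phenyl-bearing and furan-bearing ring carbons are neighbours, and C3 keeps its hydrogen. C5-N1 is drawn triple on the left and as a ring bond on the right. The same goes for C7-C3.

The barriers told here are electronic energies, all at B3LYP-D3(BJ)/def2-SVP; nothing was optimised in a solvent model: the gas-phase geometries are kept, and the energy in such a model is computed on them as they are; each barrier stands above the separated molecules. In the gas phase this step's barrier is 6.3 kcal/mol; in a conductor-like polarizable continuum model of toluene it is 7.9 kcal/mol: a change of +1.6 kcal/mol. Among the steps counted for the class, 413 in all, the shift of the barrier has +1.3 kcal/mol as its median and +1.0 kcal/mol to +2.0 kcal/mol as the span of eight in ten; this step is one of the counted; it lies within that span. Turning to a further step of this class, the estimate of the barrier in the conductor-like model of toluene is the value in the gas phase plus 1.3 kcal/mol, plus or minus 0.7 kcal/mol (so far does the span reach from its median); no error of a continuum model is in that margin, only the spread of the shift; the margin of this class is larger than half of its median shift (0.7 kcal/mol against 1.3 kcal/mol): in eight of ten counted steps the barrier shifts the same way, by +1.0 kcal/mol at one end and +2.0 kcal/mol at the other. Carried out on this step, the rule gives 6.3 kcal/mol plus 1.3 kcal/mol, that is 7.6 kcal/mol; computed in the conductor-like model of toluene, the barrier is 7.9 kcal/mol; the two lie 0.3 kcal/mol apart, inside the margin; without the 1.3 kcal/mol of the rule the gap is 1.6 kcal/mol.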